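Look first at what sits on the reacting atoms. In `CC(C)O[c:11]1[n:6][n:8][cH:10][n:5][n:4]1`, C11 carries the isopropoxy group and C10 carries only a hydrogen. N4 and N6 stand beside C11, while N5 and N8 stand beside C10. In `[CH:7]#[C:2]OC`, the methoxy group sits on C2, and C7 is the terminal carbon with its hydrogen. The step as drawn runs `CC(C)O[c:11]1[n:6][n:8][cH:10][n:5][n:4]1.CO[C:2]#[CH:7]>>CO[C:2]1=[CH:7][C@H:10]2[N:8]=[N:6][C@:11]1(OC(C)C)[N:4]=[N:5]2`. As drawn, from left to right, this step is a Diels-Alder reaction of an azine with an alkyne. Two bonds form, C11-C2 and C10-C7. The drawn product has double bonds at C2-C7, N4-N5 and N6-N8.

What would you expect from these structures alone? The forecaster expected a single event with one transition state and no intermediate, so it pictured the path in one stage. The forecaster reasoned that the methoxy group on C2 pushes electron density onto C7, and it thought C7 would be the nucleophilic end. The forecaster argued that the isopropoxy group blunts the electrophilicity of C11, while it judged C10 to be the most electron-deficient carbon. The forecaster concluded that C10-C7 should change before C11-C2. The forecaster reasoned that an electron-rich alkyne should be a good partner, but it thought alkynes sluggish and the alkoxy group a brake on the ring. The forecaster pictured the transition state as central because it assumed the first bond would already be substantially formed there.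

Now walk along the path with me. Energies are given in electronic energy at B3LYP-D3(BJ)/def2-SVP in the gas phase and a barrier is counted from the complex of the two partners, unless something else is named. Throughout, bond orders are Wiberg bond orders in the IAO basis and charges are IAO charges. Keep your eye on C11-C2 and C10-C7. 4% of the way along the stretch of the path in which the bonds change, the electronic energy at B3LYP-D3(BJ)/def2-SVP in the gas phase lies 10.9 kcal/mol above the complex of the two partners; C11-C2 measures 2.72 Å (bond order 0.04), C10-C7 measures 2.43 Å (0.09).

Where is the transition state? The transition state lies at 39% of the stretch of the path in which the bonds change. The blind forecast that the transition state would be central does not hold: at the transition state the two forming bonds stand, on average, at 31% of their change in bond order; under 40% counts as early and over 60% as late, so it is early; the per cent of the stretch measures something else, the place on the way.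

How high is the climb? The calculation gives a barrier that comes to 24.7 kcal/mol in electronic energy above the complex of the two partners at ωB97M-V/def2-TZVP//B3LYP-D3(BJ)/def2-SVP in the gas phase. The path itself carries a barrier that comes to 21.6 kcal/mol in electronic energy above the complex of the two partners at B3LYP-D3(BJ)/def2-SVP in the gas phase. The blind forecast of 17.0 kcal/mol for the barrier in electronic energy above the complex of the two partners at B3LYP-D3(BJ)/def2-SVP in the gas phase lies 4.6 kcal/mol under the calculated value.

Do C10-C7 and C11-C2 change together or one after the other? The blind forecast that C10-C7 would change before C11-C2 along the path holds: along the path C10-C7 changes before C11-C2. C10-C7 is half changed at 42% of the stretch of the path in which the bonds change, and C11-C2 is half changed at 67% of that stretch. On the shape of the path, the blind forecast that the path would run in one stage holds: along the path the bonds change in one stage.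

Look once more at C11-C2 and C10-C7. 75% of the way along the stretch of the path in which the bonds change, the electronic energy at B3LYP-D3(BJ)/def2-SVP in the gas phase lies 0.8 kcal/mol above the complex of the two partners; C11-C2 measures 1.98 Å (bond order 0.58), C10-C7 measures 1.60 Å (0.90). The point at 75% of that stretch is not the path's end: its energy stands 27.8 kcal/mol above the minimum at the product end of the path. The step has a -27.0 kcal/mol reaction energy in electronic energy between the minima at the two ends of the path at B3LYP-D3(BJ)/def2-SVP in the gas phase.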